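Which bonds change in `CC(=O)[N:1]=[S@@:3](c1ccccc1)[CH2:7][C:9]([N+](=O)[O-])=[CH2:6]>>CC(=O)[N:1]([CH2:6][C:9]([N+](=O)[O-])=[CH2:7])[S:3]c1ccccc1`, and what sits at the atoms that carry them?

The bond to make is C6-N1 and the bond to break is C7-S3. As drawn, from left to right, this step is a [2,3] rearrangement of an allyl sulfilimine to an N-allyl sulfenamide.

Reactant and product are isomers, one molecule on each side of the arrow. N1 carries an acetyl group and is drawn with a double bond to S3. S3 carries three groups: N1, a phenyl group and the methylene carbon C7. C7 is joined to C9, which bears a nitro group and is drawn with a double bond to the terminal methylene carbon C6. N1 and C6 stand at the two ends of the chain N1, S3, C7, C9, C6, with no bond between them in the reactant.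

In the product, N1 carries the acetyl group, C6 and S3, all through single bonds. S3 has lost C7 and holds N1 and the phenyl group. The nitrogen-sulfur bond is drawn double on the left and single on the right. C9-C7 rises to a double bond, with C7 as the terminal methylene carbon of the product. C6-C9 drops to a single bond, and C6 stands as a methylene carbon between N1 and C9. The reactant is drawn with a defined configuration at S3; the product has no stereocentre.

The geometries are those optimised in the gas phase, and a solvent model enters by single-point energies on them; the barriers told here are electronic energies, all at B3LYP-D3(BJ)/def2-SVP; every barrier is taken from the reactant at its lowest located minimum. In a conductor-like polarizable continuum model of acetonitrile this step's barrier is 9.0 kcal/mol; in the SMD (solvation model based on density) continuum model of acetonitrile it is 8.3 kcal/mol; that makes a shift of -0.7 kcal/mol. Looking at all 43 counted steps of this class, the median of the shifts is -0.7 kcal/mol, and -0.8 kcal/mol to -0.4 kcal/mol is the span of eight in ten; this step is one of the counted; it lies within that span. As for a further step of this class, the barrier in the SMD model of acetonitrile is estimated as the one in the conductor-like model of acetonitrile less 0.7 kcal/mol, in most cases within 0.3 kcal/mol (so far does the span reach from its median); the margin takes up the spread of the shift: how near a continuum model comes to a real solvent is another matter. Put to this step, the rule gives 9.0 kcal/mol less 0.7 kcal/mol, or 8.3 kcal/mol: to the tenth the barrier computed in the SMD model of acetonitrile; without the 0.7 kcal/mol of the rule the gap is 0.7 kcal/mol.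

How often such an estimate holds was counted on some computed cases of the class; for further cases it may hold less often.

On the same geometries the more reliable ωB97M-V/def2-TZVP puts this step's gas-phase barrier 7.2 kcal/mol higher than B3LYP-D3(BJ)/def2-SVP does.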